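`CC(=O)OC[C:7](=[C:9]=[O:4])[C:5](C)=[O:2].[CH:6]#[CH:8]>>CC(=O)OC[c:7]1[c:9](=[O:4])[cH:8][cH:6][o:2][c:5]1C`

`CCC[C:7](=[C:9]=[O:4])[C:5](C)=[O:2].[CH:6]#[CH:8]>>CCC[c:7]1[c:9](=[O:4])[cH:8][cH:6][o:2][c:5]1C`

Read from left to right, both reactions drawn here are of one class: each is a [4+2] cycloaddition of an alpha-oxoketene with an alkyne to a 4H-pyran-4-one.

Only one thing differs between the two drawings: the group on C7. The acetoxymethyl member carries a methylene there, linked through an oxygen to an acetyl group, and the propyl member carries an unbranched three-carbon chain. The rest is shared. In each alpha-oxoketene, C7 is bonded to C9, the ketene carbon that holds O4, and to C5, the ketone carbon that holds O2 and a methyl group. The partner in both reactions is acetylene, with C6 and C8 joined by a triple bond.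

Two bonds form, O2-C6 and C9-C8, and none breaks outright. O2-C5 drops to a single bond, C7-C9 drops to a single bond, C5-C7 rises to a double bond, and the triple bond C6-C8 ends up double. Note for later: the varied group sits directly on C7, a reacting atom that takes no new partner, and C9, right beside it, takes the new bond to C8.

Each product is a pyranone, a six-membered ring with one ring oxygen. Going round the ring: O2, C6, C8, C9, C7, C5. C9 is now the ring carbonyl carbon with O4, C5 keeps its methyl group, and C7 keeps the varied group.

No structure is optimised anew for either level: the geometries are those of B3LYP-D3(BJ)/def2-SVP; which barrier is the lower is said only for gaps over 1.0 kcal/mol; the zero of both barriers is the separated molecules; the barriers are given in electronic energy, in the gas phase.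

The barriers at B3LYP-D3(BJ)/def2-SVP are 16.9 kcal/mol for the acetoxymethyl member and 18.2 kcal/mol for the propyl member; the acetoxymethyl member's is the lower by 1.3 kcal/mol.

At ωB97M-V/def2-TZVP one finds a barrier of 23.7 kcal/mol for the acetoxymethyl member and of 25.0 kcal/mol for the propyl member; between the two lies a gap of 1.3 kcal/mol, the acetoxymethyl member being the lower.

Going from B3LYP-D3(BJ)/def2-SVP to ωB97M-V/def2-TZVP, the barrier of the acetoxymethyl member moves by +6.8 kcal/mol, that of the propyl member by +6.8 kcal/mol; the gap, the propyl member's barrier less the acetoxymethyl member's, stays at +1.3 kcal/mol: unchanged to the tenth.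

Across 299 counted pairs of 216 reactions in this class, 7.6 kcal/mol is the median size of a barrier's move and 0.5 kcal/mol that of a gap's; eight of ten gaps move by 0.9 kcal/mol or less; where the gap is called at B3LYP-D3(BJ)/def2-SVP, in 196 pairs, the order holds at ωB97M-V/def2-TZVP in 168, turns in none and is too close to call in 28; this pair is one of those counted.

Should a further pair of this class come up, the gap at ωB97M-V/def2-TZVP is estimated as the gap at B3LYP-D3(BJ)/def2-SVP, plus or minus 0.9 kcal/mol in eight cases of ten; a single barrier is another matter: its median move, 7.6 kcal/mol, is at least twice the gap's, 0.5 kcal/mol; what is counted is what the change of level does to a pair's gap, not the error of either level.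

Here the gap moves by 0.0 kcal/mol, which is within the allowance of 0.9 kcal/mol; and the order stands: the lower barrier is the acetoxymethyl member's at B3LYP-D3(BJ)/def2-SVP and at ωB97M-V/def2-TZVP.

How often such an estimate holds was counted on some computed cases of the class; for further cases it may hold less often.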